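Which groups sit on the reacting atoms in `COC(OC)[C@@H:1]1[CH:4]=[CH:2][C:9]1=O>>COC(OC)/[CH:1]=[CH:4]/[CH:2]=[C:9]=O`? C1 carries a dimethoxymethyl group and one hydrogen, C4 and C2 carry one hydrogen each, and C9 carries the carbonyl oxygen. The step drawn here, read from left to right, is an electrocyclic ring opening of a cyclobutenone to a vinylketene.

What is the reactant? It is a four-membered ring of carbon atoms, running C1, C4, C2, C9 and back to C1, with a double bond between C2 and C4 and with C1 drawn as a stereocentre.

Which bonds change? C9-C1 breaks, and the ring opens there. C2-C4 drops to a single bond. C4-C1 rises to a double bond, drawn E, and C9-C2 rises to a double bond.

What is the product? It is an open chain running C1, C4, C2, C9, with the dimethoxymethyl group at the C1 end and with C9 at the other end as the central carbon of the ketene unit, between C2 and oxygen.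

The level is B3LYP-D3(BJ)/def2-SVP throughout, and the kind of energy is electronic; the geometries are those optimised in the gas phase, and a solvent model enters by single-point energies on them; a barrier is counted from the reactant at its lowest located minimum. This step's barrier is 23.9 kcal/mol in the gas phase and 25.5 kcal/mol in a conductor-like polarizable continuum model of acetonitrile; the shift with the change of medium is +1.6 kcal/mol. Across the 919 steps counted in this class, the median of the shifts is +1.4 kcal/mol, and +0.4 kcal/mol to +2.1 kcal/mol is the span of eight in ten; this step belongs to those counted and lies within that span. Should a further step of the class come up, the class's rule gives that step's barrier in the conductor-like model of acetonitrile as the one in the gas phase plus 1.4 kcal/mol, plus or minus 1.0 kcal/mol (so far does the span reach from its median); the margin speaks of the shift alone and leaves open whether the continuum model is right; more than half of the median shift is margin here (1.0 kcal/mol of 1.4 kcal/mol): the direction carries to a further step, the size much less so. Worked through for this step, 23.9 kcal/mol plus 1.4 kcal/mol equals 25.3 kcal/mol; in the conductor-like model of acetonitrile the calculation finds 25.5 kcal/mol, a distance of 0.2 kcal/mol, inside the margin; with nothing added the gap would be 1.6 kcal/mol.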